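Look at this step with me: `C[C:2]1(C)[CH:5]=[C:1](c2ncco2)[CH:9]=[CH:4][S:3]1>>C[C:2](C)=[CH:5]/[C:1](c1ncco1)=[CH:9]\[CH:4]=[S:3]`. The forecaster thought of C2 straight away: two methyl groups would make that carbon tertiary, and a tertiary carbon-sulfur bond would be long and weak. The step drawn here, read from left to right, is a six-electron ring opening of a 2H-thiopyran, in which the bond from sulfur to the saturated ring carbon breaks, to an open-chain thiocarbonyl compound with a cis middle double bond.

Now read the drawing yourself, atom by atom. The ring has six atoms: S3, C2, C5, C1, C9 and C4. C2 carries the two methyl groups, C1 carries the oxazole ring, and the ring holds two carbon-carbon double bonds, C5-C1 and C9-C4. Which bond breaks? S3-C2, and that is the one bond that goes. What happens to the others? C5-C1 and C9-C4 drop to single bonds, C2-C5 and C1-C9 rise to double bonds, and S3-C4 rises to a double bond. So you end with an open chain, with sulfur doubly bonded to C4 at one end and the two methyl groups on C2 at the other.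

Go back to the forecaster, who had nothing but these structures. The forecaster expected the opening to be uphill, since a carbon-sulfur double bond should be a poor double bond. It reasoned that the ring would give up a sigma bond for that weak pi bond. The forecaster argued that a transition state on an uphill path should resemble the product. The sulfur-carbon distance should therefore be stretched well past a simple vibration, and the transition state should be late. The forecaster judged the free energy of activation from that same tertiary carbon and weak carbon-sulfur bond.

That leaves you with three questions for the calculation: how long the breaking bond is at the saddle point, what the transition state looks like, and how high the barrier stands. Take the length first. How far has the bond stretched? The calculation has S3-C2 at 1.87 Å at the reactant end of the path and S3-C2 at 2.64 Å at the transition state. The forecast of 2.35 Å for S3-C2 was 0.29 Å too short.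

Length is one measure, and electrons give you another. For the bonds around the ring, by bond order is meant the Wiberg bond order in the IAO basis, by charge the IAO charge, at B3LYP-D3(BJ)/def2-SVP. The breaking bond has an S3-C2 bond order of 0.27 at the transition state. What about the bonds gaining double-bond character? The saddle point has an S3-C4 bond order of 1.53, a C2-C5 bond order of 1.47 and a C1-C9 bond order of 1.36. Now turn to the pair that began as ring double bonds, where the computed structure has a C5-C1 bond order of 1.30 and a C9-C4 bond order of 1.40. How far along is the bond that breaks? S3-C2 stands at 74% of its change in bond order. The blind forecast that the transition state would be late holds: the saddle point is late. Along the path the bonds change in one stage.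

What do the two atoms of the breaking bond carry? For sulfur the calculation has 0.16 e on S3 at the reactant end of the path and -0.07 e on S3 at the transition state. The partner carbon has -0.01 e on C2 at the reactant end of the path and 0.13 e on C2 at the transition state.

Now you can ask about energy, and the ground rules come first: unless something else is named, barriers are counted from the reactant at its lowest located minimum and given in free energy (low modes after Grimme, 1 atm), in the gas phase, at ωB97M-V/def2-TZVP//B3LYP-D3(BJ)/def2-SVP. Compare the two ends of the step, and you have a 17.2 kcal/mol reaction energy in free energy (low modes after Grimme, 1 atm) between the reactant and the product, each at its lowest located minimum at ωB97M-V/def2-TZVP//B3LYP-D3(BJ)/def2-SVP in the gas phase. What does a surrounding medium do to the climb? Try a nonpolar one. At B3LYP-D3(BJ)/def2-SVP, in electronic energy, the SMD (solvation model based on density) continuum model of toluene in place of the gas phase moves the barrier, counted from the reactant at its lowest located minimum, by 0.4 kcal/mol: the two values count as about the same. Then try a polar one. At B3LYP-D3(BJ)/def2-SVP, in electronic energy, the SMD (solvation model based on density) continuum model of acetonitrile in place of the gas phase moves the barrier, counted from the reactant at its lowest located minimum, by 0.5 kcal/mol: the two values count as about the same.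

So how high is the barrier itself? Level after level on the same structures (the saddle point and the minima on both sides, from B3LYP-D3(BJ)/def2-SVP), the barrier in free energy (low modes after Grimme, 1 atm) above the reactant at its lowest located minimum in the gas phase reads 20.9 kcal/mol at B3LYP-D3(BJ)/def2-SVP, 27.2 kcal/mol at M06-2X/6-311+G(d,p), 27.1 kcal/mol at ωB97X-D/6-311+G(d,p), 28.3 kcal/mol at ωB97X-D/def2-TZVP and 29.8 kcal/mol at ωB97M-V/def2-TZVP. The blind forecast of 26.0 kcal/mol for the barrier in free energy (low modes after Grimme, 1 atm) above the reactant at its lowest located minimum at ωB97M-V/def2-TZVP//B3LYP-D3(BJ)/def2-SVP in the gas phase was 3.8 kcal/mol too low.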